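The forecaster had the drawn structures, the list of changing bonds, the level of theory and the medium; it had no energy, no length and no optimised geometry. The whole step is `C=[C:7]1[C-:2]=[NH+:6]C(=O)[CH:8]1N>>C=[C:7]=[C:2]1[NH:6]C(=O)[CH:8]1N`. The reactant `C=[C:7]1[C-:2]=[NH+:6]C(=O)[CH:8]1N` is drawn as a five-membered ring. In that ring C2 carries a formal negative charge and its neighbour N6 a formal positive one. C7 bears the exocyclic methylene group, and C8 bears the amino group and is joined to the carbonyl carbon. The product `C=[C:7]=[C:2]1[NH:6]C(=O)[CH:8]1N` is drawn as a four-membered ring without formal charges, and C7 now stands outside that ring as the middle carbon of a cumulated pair of double bonds. The step therefore moves C8 from one neighbour to the next: C8-C2 forms and C8-C7 breaks.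

The forecaster pictured C8 bridging C7 and C2 during the shift, with the two partial bonds expected to be alike in length. It reasoned that the loss of the charge separation should push the step forward. The forecaster thought that the smaller ring and the new cumulated unit would work against this gain, so that the net energy change should be small. A saddle point in the middle of the path was expected on the ground of that balance. The forecaster argued that the amino group on C8 could take up some positive character during the migration, which should ease the climb somewhat. It assumed that the old bond would have to give way to a great extent while the new one was still weak, and it guessed a barrier that would be demanding yet passable. Both partial bonds were expected to be stretched beyond ordinary single bonds, and the forecaster thought that the breaking one would be the tighter of the two.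

The geometry comes first. The reacting atoms C2, C7 and C8 form a ring of three atoms at the saddle point. The bond to be made ends as a C8-C2 distance of 1.56 Å at the product end of the path, and the optimised saddle point shows a C8-C2 distance of 2.19 Å at the transition state. On this length, the forecast of 2.05 Å for C8-C2 came out 0.14 Å too short, which counts as a hit. The bond to be given up starts from a C8-C7 distance of 1.53 Å at the reactant end of the path, and in the saddle-point structure there is a C8-C7 distance of 2.38 Å at the transition state. The forecast of 1.95 Å for C8-C7 came out 0.43 Å too short.

How far each bond has changed is a question of bond orders, and here the charges are IAO charges and the bond orders are of Wiberg's kind, in the IAO basis, at B3LYP-D3(BJ)/def2-SVP. The analysis yields a C8-C2 bond order of 0.29 at the transition state and a C8-C7 bond order of 0.21. Expressed as progress, C8-C2 has covered 31% of the way to its product bond order, while C8-C7 has covered 79% of the way to its product bond order. The two flanking bonds have an N6-C2 bond order of 0.95 and a C2-C7 bond order of 1.79. For the pair that forms and breaks, on average the two forming and breaking bonds stand at 55% of their change in bond order. As to where the saddle point lies on the path, the blind forecast that the transition state would be central holds: the saddle point is central.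

The charges can be followed atom by atom. The carbanion carbon is found as C2 with a charge of -0.17 e at the reactant end of the path and as C2 with a charge of -0.26 e at the transition state. The migrating carbon appears as C8 with a charge of -0.07 e at the reactant end of the path and as C8 with a charge of 0.04 e at the transition state.

The energies remain, and energies are given in electronic energy at ωB97M-V/def2-TZVP//B3LYP-D3(BJ)/def2-SVP in the gas phase, unless something else is named, and a barrier is counted from the minimum at the reactant end of the path. Between the two ring sizes the calculation finds a reaction energy of -2.3 kcal/mol in electronic energy between the minima at the two ends of the path at ωB97M-V/def2-TZVP//B3LYP-D3(BJ)/def2-SVP in the gas phase. The height of the saddle point was evaluated with three functionals: on the geometries optimised at B3LYP-D3(BJ)/def2-SVP, the saddle point's and those of the minima on both sides, the barrier in electronic energy above the minimum at the reactant end of the path in the gas phase comes to 55.0 kcal/mol at B3LYP-D3(BJ)/def2-SVP, 58.0 kcal/mol at M06-2X/def2-TZVP and 60.2 kcal/mol at ωB97M-V/def2-TZVP. Regarding this climb, the blind forecast of 28.0 kcal/mol for the barrier in electronic energy above the minimum at the reactant end of the path at ωB97M-V/def2-TZVP//B3LYP-D3(BJ)/def2-SVP in the gas phase came out 32.2 kcal/mol too low.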